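Notes to self: one swapped group, one cycloaddition. Drawn out, the trifluoromethoxy member is `Clc1ccc([CH:3]=[N+:2]=[N-:1])cc1.FC(F)(F)OC[C:5]#[CH:9]>>FC(F)(F)OC[C:5]1=[CH:9][N:1]=[N:2][C@@H:3]1c1ccc(Cl)cc1` and the difluoromethyl member is `Clc1ccc([CH:3]=[N+:2]=[N-:1])cc1.FC(F)C[C:5]#[CH:9]>>FC(F)C[C:5]1=[CH:9][N:1]=[N:2][C@@H:3]1c1ccc(Cl)cc1`. Both start from the same partner, `[N-:1]=[N+:2]=[CH:3]c1ccc(Cl)cc1`, where C3 carries a hydrogen and a chlorophenyl ring, and N2 sits between C3 and N1. The other partner is `[CH:9]#[C:5]COC(F)(F)F` in one member and `[CH:9]#[C:5]CC(F)F` in the other. In each, C5-C9 is the triple bond, C9 is the terminal carbon with its hydrogen, and C5 holds a methylene. The swapped group hangs on that methylene. Trifluoromethoxy or difluoromethyl, it stands one atom away from C5 and sits on no atom that gains a bond. Two bonds form, C3-C5 and N1-C9, and a ring of five atoms closes.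

Open points. What does a swap at that distance do to the barrier? Does C3-C5, the bond at the carbon nearest the group, come along differently from N1-C9? Do the charges on the reacting atoms differ? Where does each member end up?

Energies first. The setting, unless another is named: electronic energy, ωB97M-V/def2-TZVP//B3LYP-D3(BJ)/def2-SVP, the gas phase, with a barrier measured from the separated molecules.

For the barrier, from the trifluoromethoxy member to the difluoromethyl member the barrier in electronic energy above the separated molecules at ωB97M-V/def2-TZVP//B3LYP-D3(BJ)/def2-SVP in the gas phase goes up by 2.8 kcal/mol, from 12.3 kcal/mol to 15.1 kcal/mol.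

Now the two transition states, side by side. By bond order is meant the Wiberg bond order in the IAO basis, by charge the IAO charge, at B3LYP-D3(BJ)/def2-SVP. Where does each saddle point stand on the path? In the calculation, the transition state is early in both members. Next come the two new bonds, starting at C3-C5 with its link to the group, then N1-C9, and then the charges on C3, N1, C5 and C9. Here the two members are about the same in the mean share of their change in bond order that the two forming bonds have made, the charge on C3, the charge on N1, the charge on C5, the charge on C9 and the synchronicity, all at the transition state. Looking at the difluoromethyl member alone, at the transition state of the difluoromethyl member, C3-C5 and N1-C9 are about equally far along.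

Where does the step finish? For the two products, the reaction energy in electronic energy between the separate, relaxed molecules of the two sides at ωB97M-V/def2-TZVP//B3LYP-D3(BJ)/def2-SVP in the gas phase for the difluoromethyl member, -53.9 kcal/mol, is higher than that for the trifluoromethoxy member, -55.5 kcal/mol.

Back to the barriers for a second reading: the barrier in electronic energy above the separated molecules at B3LYP-D3(BJ)/def2-SVP in the gas phase for the trifluoromethoxy member, 7.9 kcal/mol, is lower than that for the difluoromethyl member, 10.0 kcal/mol.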